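The bonds that have to change in `C[C:2](=[CH:9]/N)/[C:8](N)=[CH:6]\C>>C[C@:2]12[C@H:9](N)[C@@:8]1(N)[C@H:6]2C` are C8-C9, C2-C6, C8-C6 and C2-C9. The bonds that change in this step: two carbon-carbon bonds form and two carbon-carbon double bonds become single bonds; the members of its class, steps that start from one molecule, drawn from a public data set and recomputed here, share this pattern. The class takes in which changing bonds share an atom and leaves out all else in a structure; in size the members go up to 9 non-hydrogen atoms. The reactant is a neutral open-chain diene whose four-carbon backbone runs C9, C2, C8, C6. C2-C9 is one of its double bonds and C8-C6 the other, and a single bond joins C2 to C8. C9 is a terminal carbon and bears an amino group and a hydrogen. C6, the other terminal carbon, bears a methyl group and a hydrogen. The two inner carbons carry no hydrogen: C2 bears a methyl group and C8 an amino group. C8-C9 forms between the amino-bearing terminal carbon and the amino-bearing inner carbon. C2-C6 forms between the methyl-bearing terminal carbon and the methyl-bearing inner carbon. C2-C9 drops to a single bond, and C8-C6 drops to a single bond. At the saddle point the reacting atoms form a ring of four atoms. The product is a bicyclobutane, with one three-membered ring of C2, C9 and C8 and another of C2, C6 and C8, sharing the edge between C2 and C8. C2 and C8 now each bear three ring carbons beside their methyl and amino groups. Geometries from B3LYP-D3(BJ)/def2-SVP; on them electronic energies in the gas phase, barriers from the minimum at the reactant end of the path. From B3LYP/def2-SVP to B3LYP-D3(BJ)/def2-SVP this step's barrier goes from 77.2 kcal/mol to 77.1 kcal/mol: by -0.1 kcal/mol. Its class, 53 steps computed alike, has a median of -0.3 kcal/mol for that change, with eight of ten from -1.6 kcal/mol to +0.1 kcal/mol: this step lies inside that span. In the median the class hardly moves, by -0.3 kcal/mol: what matters is the allowance; the barrier at B3LYP-D3(BJ)/def2-SVP of a next step computed alike is estimated by its barrier at B3LYP/def2-SVP with the class's median added, give or take 1.3 kcal/mol: in the class itself that held for eight of ten or more of the steps. Taken as it is, this step's barrier at B3LYP/def2-SVP misses the one at B3LYP-D3(BJ)/def2-SVP by 0.1 kcal/mol; with the median added it reads 76.9 kcal/mol and misses by 0.2 kcal/mol: within the allowance; here the barrier at B3LYP/def2-SVP taken as it is lies nearer than the sum. This step belongs to the 53 steps counted.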